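Student: How high is the barrier for `Cc1cc2c([nH]1)cccc2OC[C@@H](O)C[N:8]1C(C[C@@H](CC1)c1cc2c(s1)cccc2OC)(C)C.C(=O)([CH2:9][Cl:1])NC>>CNC(=O)[CH2:9][N@@+:8]1(C[C@H](O)COc2cccc3[nH]c(C)cc23)CC[C@@H](c2cc3c(OC)cccc3s2)CC1(C)C.[Cl-:1]`, and how long are the two changing bonds at the transition state?

Tutor: Seeing only these structures, a forecaster reasoned that two neutral partners would have to separate charge with nothing around them to help. It thought that this should cost energy. The forecaster expected the neighbouring amide carbonyl to activate C9. It argued that the low-lying acceptor orbital of that carbonyl should mix with the breaking bond. It also expected the amide hydrogen and the side-chain hydroxyl group to bind the departing chloride. The forecaster judged N8 to be hindered by the adjacent ring carbon with its two methyl groups and by the branched side chain. It concluded that the gains and this penalty should roughly cancel.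

The forecaster turned next to the geometry. It expected the hindrance at N8 to keep the forming nitrogen-carbon bond long. It also expected the carbon-chlorine bond to be clearly stretched, since the chloride should need a substantial departure to gain its stabilization.

Now look at what the drawing itself tells us. The drawing shows an SN2 attack on an alkyl halide by a tertiary amine. In the reactants, N8 is a ring nitrogen with three carbon neighbours, and C9 lies between the amide carbonyl carbon and Cl1. In the products, N8 has four carbon neighbours and a positive charge, and chloride is a separate anion. N8-C9 forms and C9-Cl1 breaks.

With that clear, we can turn to the numbers. A neural network potential named OrbMol v2 produced energies and geometries. For everything below, gas-phase electronic energy is meant, counted from the two partners' complex, except where stated.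

How high is the climb, then? For this pair, the calculation finds a barrier of 33.5 kcal/mol. The blind forecast of 26.0 kcal/mol for the barrier came out 7.5 kcal/mol too low. One starting conformer underlies the barrier.

Next comes the saddle point itself. GFN2-xTB supplied charges and Wiberg bond orders. Its geometry shows an angle N8-C9-Cl1 of 167° at the saddle. The two changing bonds carry a bond order of 0.38 for N8-C9 at the saddle and a bond order of 0.47 for C9-Cl1.

Your question about lengths needs one bond at a time. Take the nitrogen side, where the optimised structures give N8-C9 of length 1.52 Å in the path's last minimum and N8-C9 at 2.06 Å in the transition state. The guess of 2.05 Å for N8-C9 came out 0.01 Å too short. On the chlorine side, the structures show C9-Cl1 measuring 1.78 Å at the reactant end of the path and C9-Cl1 at 2.35 Å in the transition structure. The guess of 2.35 Å for C9-Cl1 proved right to the printed digit. The potential imitates ωB97M-V with def2-TZVPD.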